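In `N#CC[C:6](=[CH2:4])[CH2:8][CH2:2][C:3](CC#N)=[CH2:9]>>N#CC[C:6]([CH2:4][CH2:9][C:3](CC#N)=[CH2:2])=[CH2:8]`, where C4-C9 has to be made and C8-C2 has to be broken, what do the reacting atoms bear, and which other bonds change? The step drawn here, read from left to right, is a Cope rearrangement. The reactant is an open chain of six carbon atoms, in the order C4, C6, C8, C2, C3, C9, with a double bond at each end: C4-C6 at one end and C3-C9 at the other. C4 and C9 are terminal methylene carbons, each bearing two hydrogens. C6 and C3 are the inner carbons of the two double bonds, and each carries a cyanomethyl group, a methylene unit that ends in a cyano group. C8 and C2 are methylene carbons in the middle of the chain, and the single bond C8-C2 joins them. C8 is attached to C6, and C2 to C3, by single bonds. The molecule holds no ring as drawn. The cyanomethyl groups stand outside the set of reacting atoms and stay as drawn on both sides of the reaction. The new bond C4-C9 forms between the two terminal carbons, and the bond C8-C2 breaks between the two middle carbons. C4-C6 drops to a single bond, and C3-C9 drops to a single bond. C6-C8 rises to a double bond, and C2-C3 rises to a double bond. In the product C4 and C9 are the methylene carbons in the middle of the chain, joined by the new bond, while C8 and C2 are the terminal methylene carbons, on the new double bonds to C6 and C3. C6 and C3 still carry their cyanomethyl groups. Read without its labels, the product is the same compound as the reactant. On geometries from B3LYP-D3(BJ)/def2-SVP throughout: electronic energies in the gas phase, with barriers from the reactant at its lowest located minimum. This step's barrier is 30.6 kcal/mol at B3LYP-D3(BJ)/def2-SVP and 30.6 kcal/mol at B3LYP-D3(BJ)/def2-TZVP: it moves by 0.0 kcal/mol. Among the 506 steps of its class computed alike the median move is -0.3 kcal/mol; between -1.0 kcal/mol and +0.7 kcal/mol lie eight of ten: this step lies inside that span. A small median move, -0.3 kcal/mol: on a next step of this class computed alike allow for 1.0 kcal/mol around the barrier at B3LYP-D3(BJ)/def2-SVP with the median added: so near the sum came to the barrier at B3LYP-D3(BJ)/def2-TZVP in eight of ten or more of these steps. For this step too the sum came within the allowance: 30.3 kcal/mol, 0.3 kcal/mol from its barrier at B3LYP-D3(BJ)/def2-TZVP.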